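Look with me at the ring of atoms in which the bonds change. In `c1([NH2:6])[cH:5][o:1][cH:4][cH:7]1` the reacting atoms form a ring of six at the transition state. It takes in the amino nitrogen N6, the carbon C5, the ring oxygen O1, then C4 and C7, and it is completed by the unlabelled carbon that carries N6. What has to happen? Read it off the whole step, `c1([NH2:6])[cH:5][o:1][cH:4][cH:7]1>>C1([CH:7]=[CH:4][O-:1])=[CH:5][NH2+:6]1`. N6-C5 forms, and a three-membered ring closes around the nitrogen. C5-O1 breaks, and the five-membered ring opens. As drawn, the product carries a formal positive charge on N6 and a formal negative charge on O1.

Now the one change. In the hydrogen member C7 carries a hydrogen; in the methyl member, `C[c:7]1c([NH2:6])[cH:5][o:1][cH:4]1`, it carries a methyl group. Where does C7 sit? It gains no bond and gives none up as drawn. It stands next to C4, which is bonded to O1, and next to the carbon that carries N6. You can put three questions. What happens to the barrier? How far has each bond come at the saddle point? Where does the step end?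

You need a convention for the energies: unless something else is named, an energy here is an electronic energy at ωB97M-V/def2-TZVP on geometries from B3LYP-D3(BJ)/def2-SVP in the gas phase, and a barrier is counted from the minimum at the reactant end of the path. At this level of theory, from the hydrogen member to the methyl member the barrier goes up by 1.8 kcal/mol, from 80.2 kcal/mol to 82.0 kcal/mol.

Turn to the two transition states, and note that the bond orders are of Wiberg's kind, in the IAO basis and the charges are IAO charges, at B3LYP-D3(BJ)/def2-SVP. The methyl group stands two atoms away from O1. The breaking bond to O1 is the one to ask about at the start. The calculation finds that the share of its change in bond order that C5-O1 has made at the transition state of the hydrogen member, 89%, and the share of its change in bond order that O1-C5 has made at the transition state of the methyl member, 90%, are about the same. And the new bond to nitrogen? Here the share of its change in bond order that N6-C5 has made at the transition state of the hydrogen member, 54%, and the share of its change in bond order that C5-N6 has made at the transition state of the methyl member, 55%, are about the same. Which bond has come further within each member? At this level, at the transition state of the hydrogen member, N6-C5 is less advanced than C5-O1, and at the transition state of the methyl member, O1-C5 is further along than C5-N6. As for the place of the saddle point on the path, the calculation finds that the transition state is late in both members.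

What charge do the reacting atoms carry there? Begin with the oxygen that is set free: the calculation gives that the charge on O1 at the transition state of the hydrogen member, -0.44 e, and that at the transition state of the methyl member, -0.43 e, are about the same. For the nitrogen, the charge on N6 at the transition state of the hydrogen member, -0.39 e, and that at the transition state of the methyl member, -0.39 e, are about the same. For the carbon between them, the charge on C5 at the transition state of the hydrogen member, -0.16 e, and that at the transition state of the methyl member, -0.17 e, are about the same.

That leaves the end of the step. At this level of theory, the reaction energy in electronic energy between the minima at the two ends of the path at ωB97M-V/def2-TZVP//B3LYP-D3(BJ)/def2-SVP in the gas phase for the methyl member, 76.1 kcal/mol, is higher than that for the hydrogen member, 72.8 kcal/mol. What comes with the lower barrier in this pair?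

In this pair the lower barrier at ωB97M-V/def2-TZVP goes with the lower reaction energy between the minima at the two ends of the path.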